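For the step `[CH:8]1=[C:6]2[C@@H](C[C:3]1C)C[C@@H](C)C(CO)=C2C.COC([CH:7]=[CH2:2])=O>>O=C([CH:7][CH2:2][C@@:3]1(C)[CH:8]=[C:6]2[C@@H](C1)C[C@@H](C)C(CO)=C2C)OC`, how high is the barrier and how long is C3-C2 in the transition structure?

The forecaster thought that C3 was a tertiary radical centre with its spin spread through C8 and C6 into the neighbouring ring alkene. It reasoned that this radical would attack the unsubstituted terminus C2 of the methyl acrylate. The forecaster expected the new unpaired electron to sit on C7, where the ester group should stabilise it. It argued that bonding at C3 would localise the spin and give up much of the delocalisation. The forecaster reasoned that the methyl group and the ring methylene group at C3 would stand in the way of the incoming alkene. It expected the new quaternary centre to slow the step for that reason. The forecaster argued that an electron-rich delocalised radical should be well matched to an acrylate with a low-lying acceptor orbital and should gain some help from that match. It thought that soft modes would add a free energy cost on top of the electronic barrier. The forecaster reasoned that the stabilised radical on C7 should place the transition state somewhat later than for reactive alkyl radicals, mistakenly crediting the product radical with an effect that comes from stabilising the attacking radical. It expected that transition state to be early enough for the forming bond C3-C2 to remain long.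

As drawn, the step is an attack of a carbon radical on an alkene that bears an acceptor group.

The substrate has a five-membered ring fused to a six-membered ring. The drawn structures show one new bond, C3-C2, and no bond that breaks. C3 carries a methyl group and is bonded to C8, and C8 is bonded to C6. C2 is the methylene end of the methyl acrylate, and C7 carries the ester group. In the product C3 is a quaternary carbon and the unpaired electron is drawn on C7.

Energies are gas-phase free energy (low modes after Grimme, at 298 K and 1 atm), counted from the complex of the two partners. OrbMol v2 (a neural network potential) yielded both energies and geometries.

The calculation gives the step a barrier of 15.7 kcal/mol. The blind guess of 14.0 kcal/mol for the barrier came out 1.7 kcal/mol too low. Next comes a -0.8 kcal/mol reaction energy, between the minima at either end. A single conformer and arrangement of the partners was followed, and a lower one may exist.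

In the alkene of the methyl acrylate, the optimised structures have a C2-C7 separation of 1.32 Å at the reactant end of the path, then C2-C7 at 1.37 Å at the saddle and C2-C7 at 1.48 Å in the path's last minimum. On the substrate side stand C3-C8 at 1.36 Å in the path's first minimum, then C3-C8 at 1.43 Å at the saddle and C3-C8 at 1.51 Å at the path's end. The neighbouring ring bond appears as C8-C6 at 1.42 Å in the path's first minimum, then C8-C6 at 1.36 Å at the transition state and C8-C6 at 1.33 Å at the product end. The bond that forms appears as C3-C2 at 1.56 Å at the product end and C3-C2 at 2.13 Å at the saddle point. The forecast of 2.22 Å for C3-C2 turned out 0.09 Å too long. The potential imitates ωB97M-V in def2-TZVPD.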